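The forecaster had before it the drawn structures, the list of bonds that change, and the name of the method and medium. It had no geometry, no energy and no bond order. The reactant is `CC(=O)C(O)(O)C(=O)O`, and with its reacting atoms labelled it reads `C[C:9](=[O:1])[C:8](O)(O)[C:2](=O)O`. A ketone carbon, C9, carries a methyl group and the oxygen O1. Next to it stands C8, which bears two hydroxyl groups and the carboxyl carbon C2. In the product, `C[C:9]([O:1][C:2](=O)O)=[C:8](O)O`, the carboxyl carbon is attached to O1. As drawn, C2-O1 forms and C8-C2 breaks in the same step. C8-C9 rises to a double bond, and C9-O1 drops to a single bond. The four atoms C2, C8, C9 and O1 make up the ring in which all of this has to happen.

From this the forecaster reasoned toward a barrier in two directions. It argued that the carbonyl of the migrating carboxyl group could take up electron density from the lone pair of the attacking oxygen, and that charge gathering on the departing fragment would be spread over its two oxygens. The two hydroxyl groups on the carbon left behind were expected to stabilise whatever positive or enol character should develop there. Against these helps, the forecaster judged a shift through four centres to be geometrically demanding. It reasoned that cleaving a carbon-carbon bond would be costly, and that no base or solvent would assist. The barrier should therefore remain high, yet it was expected to lie under that of a four-centre shift lacking such donor groups.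

On geometry, the forecaster pictured the breaking bond as stretched beyond an ordinary single bond. The forming bond was expected to be still long, as for a nucleophilic oxygen approaching a carbonyl carbon. The forecaster thought that trading a carbon-carbon bond for a carbon-oxygen bond would leave the overall energy change small, so the saddle point should lie about midway along the path.

The discussion now passes to the computed path, beginning with its geometry. According to the calculation, the path has a single stage, and the saddle point carries a single imaginary frequency of 770i cm-1. The bond being made can be followed from the saddle point to the product: the optimised structures have C2-O1 measuring 1.56 Å at the transition state and C2-O1 measuring 1.34 Å at the product end of the path. For this distance, the blind forecast of 1.90 Å for C2-O1 at the transition state was 0.34 Å too long. The bond being given up starts with C8-C2 measuring 1.55 Å at the reactant end of the path, and the saddle point shows C8-C2 measuring 1.95 Å at the transition state. The forecast of 2.00 Å for C8-C2 was 0.05 Å too long, which counts as a hit. Within the imaginary mode, C8-C2 makes up 58% of the stretching of the two forming and breaking bonds in the imaginary mode.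

How far the electronic reorganisation has come is a separate question from distance, and it needs a convention: by bond order is meant the Wiberg bond order in the IAO basis, by charge the IAO charge, at B3LYP-D3(BJ)/def2-SVP. The saddle point has a C2-O1 bond order of 0.67 at the transition state and a C8-C2 bond order of 0.42. The two bonds that only change their order stand at a C8-C9 bond order of 1.16 and a C9-O1 bond order of 1.30. Expressed as progress, C2-O1 has made 64% of its change in bond order, while C8-C2 has made 53% of its change in bond order. The calculation adds that on average the two forming and breaking bonds stand at 59% of their change in bond order. As to where the saddle point lies along the path, the blind forecast that the transition state would be central holds: the saddle point is central.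

The charges on three of the ring atoms can be read in pairs. The migrating carbon appears as C2 with a charge of 0.50 e at the reactant end of the path and as C2 with a charge of 0.56 e at the transition state. The receiving oxygen is found as O1 with a charge of -0.39 e at the reactant end of the path and as O1 with a charge of -0.32 e at the transition state. For the carbon left behind, the analysis gives C8 with a charge of 0.32 e at the reactant end of the path and C8 with a charge of 0.27 e at the transition state.

The energies remain, and they are quoted under one convention: barriers are counted from the minimum at the reactant end of the path; unless something else is named they are given in electronic energy, in the gas phase, at ωB97M-V/def2-TZVP//B3LYP-D3(BJ)/def2-SVP. Between the two minima the computation yields a reaction energy in electronic energy between the minima at the two ends of the path at ωB97M-V/def2-TZVP//B3LYP-D3(BJ)/def2-SVP in the gas phase that comes to 8.4 kcal/mol. At this level the step is further uphill than the forecaster's guess of a small energy change suggested. Three functionals were applied to the same geometries. One of them returns a 62.3 kcal/mol barrier in electronic energy above the minimum at the reactant end of the path at B3LYP-D3(BJ)/def2-SVP in the gas phase. A second returns a 64.3 kcal/mol barrier in electronic energy above the minimum at the reactant end of the path at M06-2X/def2-TZVP//B3LYP-D3(BJ)/def2-SVP in the gas phase. The third, which serves as the reference for the comparison, returns a 63.6 kcal/mol barrier in electronic energy above the minimum at the reactant end of the path at ωB97M-V/def2-TZVP//B3LYP-D3(BJ)/def2-SVP in the gas phase. Set against that value, the blind forecast of 40.0 kcal/mol for the barrier in electronic energy above the minimum at the reactant end of the path at ωB97M-V/def2-TZVP//B3LYP-D3(BJ)/def2-SVP in the gas phase was 23.6 kcal/mol too low.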